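Start with what sits where in `C[Si:4](C)(C)[C@@H:5]1[CH:7]=[CH:6][CH:2]=[C:8]1C1CC1>>C[Si:4](C)(C)[C@H:7]1[CH:5]=[C:8](C2CC2)[CH:2]=[CH:6]1`. In the reactant, C5 carries the trimethylsilyl group, which is Si4 with its three methyl groups, plus one hydrogen. C5 has two ring neighbours. One is C8, which bears the cyclopropyl group and no hydrogen. The other is C7, which bears one hydrogen. The remaining ring atoms, C6 and C2, bear one hydrogen each. The ring has five carbons, all in one cycle, with double bonds at C7-C6 and C2-C8, and C5 is its one ring carbon with four single bonds. So the carbon that holds silicon has the cyclopropyl-bearing carbon right beside it on one side and a hydrogen-bearing ring carbon on the other. The step drawn here, read from left to right, is a [1,5]-sigmatropic shift of a silyl group around a cyclopentadiene ring.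

Now follow the silicon. Si4-C7 forms and Si4-C5 breaks, so the trimethylsilyl group moves from C5 to its neighbour C7, the ring carbon with a hydrogen on it. That makes one bond formed and one broken, and both of them run to Si4. The two double bonds of the ring shift as well. C5-C8 rises to a double bond. C6-C2 rises to a double bond. C7-C6 drops to a single bond. C2-C8 drops to a single bond. The ring bond between the two carbons that exchange the silicon is drawn single on both sides of the arrow.

Nothing else moves as drawn. Each ring hydrogen stays on its carbon, the cyclopropyl group stays on C8, and its three-membered ring stays closed. The product is an isomer of the reactant. In the product, C7 holds the trimethylsilyl group and one hydrogen, and its ring neighbours C5 and C6 bear one hydrogen each. C8 now sits between C5 and C2, so one ring atom, C5, separates the cyclopropyl-bearing carbon from the silicon-bearing carbon. Both structures are drawn with a defined stereocentre at the carbon that holds silicon: C5 on the left, C7 on the right.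

Energies are electronic, at B3LYP-D3(BJ)/def2-SVP in the gas phase, counted from the minimum at the reactant end of the path; how far a bond has come means the share made of its change in Wiberg bond order between the path's two ends. The barrier comes to 14.5 kcal/mol, the reaction energy to -0.2 kcal/mol. The saddle point has Si4-C7 at 2.21 Å (bond order 0.36) and Si4-C5 at 2.17 Å (bond order 0.41). At the saddle point the two forming and breaking bonds have come 47% of their way on the mean; its class, 152 steps computed alike, has a median of 51%, with eight of ten from 49% to 54%: this step lies under the lower end of that span. Up to a reaction energy of +1.4 kcal/mol, their median, these steps make up the half with the lower reaction energies, with saddle points at a median of 50%; the other half at 52%: in this class the bonds have come less far at the saddle points of the steps with the lower reaction energies; this step is of the half with the lower reaction energies. Three classes, computed alike and ordered by their median reaction energies, each with that median and, behind it, the median of how far the bonds have come at its saddle points: a 1,3-dipolar cycloaddition of a nitrile ylide to an alkene, 166 steps: -61.9 kcal/mol, 23%; a ring closure of an alpha-diazoimine to a 1,2,3-triazole, 54 steps: -22.4 kcal/mol, 20%; this step's class, 152 steps: +1.4 kcal/mol, 51%. In this step's class the bonds have come within 3 points of the class's median in eight of ten or more of the steps: so much to allow for on a next step of the class; less far the lower that next step's reaction energy. At the more reliable ωB97M-V/def2-TZVP the median reaction energy for the 1,3-dipolar cycloaddition of a nitrile ylide to an alkene would be about -70 kcal/mol in place of -61.9 kcal/mol.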